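What comes to mind on seeing `c1cc(-c2n([C@@H](C[OH:4])c3scnc3C)nnc2)cnc1.O=[C:8]([n+:2]1ccn(c1)C)C.[O:6]=[C:10]([O-:7])C>>O=[C:8]([O:4]C[C@@H](c1c(C)ncs1)n1c(-c2cccnc2)cnn1)C.C[C:10](=[O:6])[OH:7].Cn1c[n:2]cc1`? The forecaster thought of an activated acetyl group meeting a primary alcohol. The forecaster saw the structures, the changing bonds, the method and what was asked, and no number.

The step is an acyl transfer from an acyl imidazolium ion to an alcohol, with a carboxylate taking the proton. In the drawing, O4 carries H4 in the substrate, C8 is bonded to N2 in the acetyl methylimidazolium, and O7 bears the negative charge of the acetate. In the products, O4 is bonded to C8, the former H4 is bonded to O7, and the ring of methylimidazole is neutral.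

How high should the barrier be? The forecaster judged the acetyl methylimidazolium a very strong acylating agent and expected the neutral methylimidazole to be an excellent leaving group. That should leave little intrinsic resistance. The forecaster reasoned that the remaining costs would be pyramidalising the carbonyl carbon and losing some amide-like stabilisation. The forecaster pictured the reactants as a tight ion pair with strong stabilisation.

What should the bonds at the saddle point look like? The forecaster expected a nearly tetrahedral carbon there. The forecaster expected C8-N2 to be stretched clearly beyond its normal length, since the leaving group should be good and the carbon should be tetrahedral. The forecaster reasoned that a free alkoxide would be far more basic than acetate and that the proton could not leave ahead of attack. It thought H4 should move only once O4 had begun bonding to C8. The forecaster expected H4 to be well advanced toward acetate but shared, since O4 should need to shed it to complete bonding.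

What, then, is the height of the climb? Gas-phase electronic energy is meant, measured from the starting minimum; in that minimum the molecules lie together as a single complex. The energies and structures were produced by the neural network potential OrbMol v2. The potential was built to copy ωB97M-V/def2-TZVPD. A small network trained on like steps at the potential's target DFT level corrected each electronic energy. The calculation yields a 13.8 kcal/mol barrier. The blind forecast of 12.0 kcal/mol for the barrier lies 1.8 kcal/mol under the calculated value. For the step as a whole, the balance is an energy change of -12.1 kcal/mol between the path's two minima, with the products still together as one complex. A single arrangement and conformer of the partners was followed, and a lower one is not ruled out.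

How are the bonds shared out at the transition state? Bond orders are Wiberg values, from GFN2-xTB. Around C8 the computation returns O4-C8 with a bond order of 0.28 at the saddle point and C8-N2 with a bond order of 0.84. Around H4 stand O4-H4 with a bond order of 0.40 and H4-O7 with a bond order of 0.44. Within the acetate, the optimised structure has C10-O7 with a bond order of 1.32 and C10-O6 with a bond order of 1.61.

How close is O4 to C8? The computed geometries have O4-C8 at 2.04 Å in the transition state and O4-C8 measuring 1.37 Å in the path's last minimum.

And the bond to the ring? Here the calculation shows a C8-N2 separation of 1.44 Å at the reactant end and C8-N2 measuring 1.51 Å at the transition state. The forecast of 1.70 Å for C8-N2 is 0.19 Å longer than the calculated value.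

Where, finally, does H4 stand? On the acetate side the geometries give H4-O7 measuring 1.20 Å at the transition state and H4-O7 measuring 0.98 Å at the path's end. On the alcohol side come O4-H4 measuring 1.00 Å at the start of the path and O4-H4 measuring 1.21 Å at the saddle point. The guess of 1.20 Å for O4-H4 is 0.01 Å shorter than the calculated value. Zero-point energy is missing from the electronic energies, while a hydrogen moves in this step. The drawing leaves out a hydrogen bond from H4 to O6, present at the start. At the end of this path the imidazole has left the carbon; a shallow tetrahedral adduct on the way is not ruled out at the reference level.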